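Bonds to make and break, reading `c1n[cH:2][n:1][n:3][cH:6]1.c1ccc(CC[C:8]#[CH:9])cc1>>c1ccc(CC[c:8]2[cH:2]nc[cH:6][cH:9]2)cc1.[N:3]#[N:1]` from left to right: C6-C9 and C2-C8 form, C6-N3 and N1-C2 break. As drawn, from left to right, this step is a Diels-Alder reaction of a triazine or pyridazine with an alkyne in which dinitrogen leaves in the same kinetic step. From the saddle point the path followed at this level leads down to the aromatic ring and dinitrogen and passes the bicyclic adduct's geometry without stopping at a minimum.

Now the partners, for my own reference. The triazine `c1[cH:6][n:3][n:1][cH:2]n1` is a six-membered aromatic ring of three nitrogens and three carbons. N3 and N1 are the neighbouring pair of nitrogens, and the unlabelled nitrogen is bonded to C2 and to an unlabelled ring carbon. C2 lies between N1 and the unlabelled nitrogen and carries one hydrogen. C6 is bonded to N3 and to the unlabelled ring carbon, and it carries one hydrogen too. The alkyne `[CH:9]#[C:8]CCc1ccccc1` is terminal, with C9-C8 as its triple bond. C9 carries a hydrogen, and C8 carries a chain of two methylene groups ending in a phenyl ring.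

What's new in `c1ccc(CC[c:8]2[cH:9][cH:6]cn[cH:2]2)cc1` is a pyridine ring, closed by C6-C9 and C2-C8. In that ring C2, C6 and C9 each bear a hydrogen, C8 bears the phenylethyl chain, and C9-C8 is an aromatic ring bond. N3 and N1 leave as `[N:3]#[N:1]`, where N3-N1 is a triple bond.

The geometries come from B3LYP-D3(BJ)/def2-SVP; the barriers, electronic energies in the gas phase, count from the separated molecules. This step's barrier reads 17.2 kcal/mol at B3LYP-D3(BJ)/def2-SVP and 20.8 kcal/mol at B3LYP-D3(BJ)/def2-TZVP, a move by +3.6 kcal/mol. In its class the 296 steps computed alike have a median move of +3.5 kcal/mol; eight of ten are found in the span from +2.7 kcal/mol to +5.0 kcal/mol: this step lies inside that span. On a next step computed alike the B3LYP-D3(BJ)/def2-SVP barrier and the class's median together estimate the barrier that B3LYP-D3(BJ)/def2-TZVP would give, allowance 1.5 kcal/mol: among the steps counted the allowance covered eight of ten or more. Left as they are, this step's two barriers are 3.6 kcal/mol apart; adding the median gives 20.7 kcal/mol and leaves 0.1 kcal/mol: within the allowance. This step is one of the 296 steps counted.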